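`C/[N:2]=[N+:4](\C)[N-:9]c1ccc(Br)cc1.Cl[C:7]#[CH:3]>>C[N:2]1[N:4](C)[N:9](c2ccc(Br)cc2)[C:7](Cl)=[CH:3]1`

`C/[N:2]=[N+:4](\C)[N-:9]C(=O)C(F)(F)F.Cl[C:7]#[CH:3]>>C[N:2]1[N:4](C)[N:9](C(=O)C(F)(F)F)[C:7](Cl)=[CH:3]1`

The two reactions drawn here belong to one class: read from left to right, each is a 1,3-dipolar cycloaddition of an azimine to an alkyne.

One change separates the two drawings: the group on N9, a 4-bromophenyl ring in the 4-bromophenyl member and a trifluoroacetyl group in the trifluoroacetyl member. In the 4-bromophenyl member, N9 is bonded directly to a carbon of a benzene ring, with bromine on the ring carbon para to it. In the trifluoroacetyl member, N9 is bonded directly to a carbonyl carbon, which also carries the trifluoromethyl group. Everything else is shared. The azimine is a chain of three nitrogens: N2, with a methyl group, is double-bonded to N4, which has a methyl group and the formal plus charge; N4 is single-bonded to N9, which has the formal minus charge. The partner is chloroacetylene, with the hydrogen on C3, the chlorine on C7 and a triple bond C3-C7. Two bonds form: N2-C3 and N9-C7. So each end of the nitrogen chain takes one alkyne carbon, and the changed group sits directly on an atom that takes a new bond. No bond breaks as drawn. N2-N4 drops to a single bond, and C3-C7 drops to a double bond. The products are neutral rings of five atoms, running N2, N4, N9, C7, C3, with three adjacent nitrogens. Each has methyl groups on N2 and N4, chlorine on C7, hydrogen on C3 and its own group on N9.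

Two barriers that lie 1.0 kcal/mol or less apart count as too close to call; the kind of energy and the medium stay the same throughout: electronic energy, in the gas phase; the two barriers have the same kind of zero: the separated molecules; one set of geometries, from B3LYP-D3(BJ)/def2-SVP, serves both levels.

At B3LYP-D3(BJ)/def2-SVP, the 4-bromophenyl member has a barrier of 11.8 kcal/mol and the trifluoroacetyl member one of 8.3 kcal/mol: the trifluoroacetyl member has the lower barrier, by 3.5 kcal/mol.

The 4-bromophenyl member's barrier stands at 15.8 kcal/mol and the trifluoroacetyl member's at 13.9 kcal/mol at ωB97M-V/def2-TZVP, a gap of 1.9 kcal/mol with the trifluoroacetyl member as the lower.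

Between B3LYP-D3(BJ)/def2-SVP and ωB97M-V/def2-TZVP the two barriers move by +4.0 kcal/mol (the 4-bromophenyl member) and +5.6 kcal/mol (the trifluoroacetyl member); the trifluoroacetyl member's barrier less the 4-bromophenyl member's makes a gap of -3.5 kcal/mol before the change and of -1.9 kcal/mol after, a move of 1.6 kcal/mol.

Taking the counted pairs of the class together, 354 pairs of 297 reactions, barriers move by 6.0 kcal/mol in the median, gaps by 0.5 kcal/mol, each taken without its sign; in eight of ten pairs the gap moves by 1.6 kcal/mol at most; of the 213 pairs with a called gap at B3LYP-D3(BJ)/def2-SVP the order is the same at ωB97M-V/def2-TZVP for 187, the other way round for 1 and too close to call for 25; this pair is among those counted.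

Turning to a further pair of the class, the gap at ωB97M-V/def2-TZVP is estimated as the gap at B3LYP-D3(BJ)/def2-SVP, plus or minus 1.6 kcal/mol in eight cases of ten; against a gap's 0.5 kcal/mol, a barrier's own median move is 6.0 kcal/mol: twice as much or more; what is counted is what the change of level does to a pair's gap, not the error of either level.

This pair's own move of the gap, 1.6 kcal/mol, lies within the 1.6 kcal/mol that covers eight cases of ten; and the order stands: the lower barrier is the trifluoroacetyl member's at B3LYP-D3(BJ)/def2-SVP and at ωB97M-V/def2-TZVP.

How often such an estimate holds was counted on some computed cases of the class; for further cases it may hold less often.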